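`C[C:2]([CH:7]=[CH2:6])=[CH2:9].O=C[C:3](Br)=[CH2:1]`

What happens to the barrier when the methyl group on C2 of the diene is swapped for a cyclopropyl group?

Let us begin with the drawings. The two dienes are `[CH2:6]=[CH:7][C:2](=[CH2:9])C` and `[CH2:6]=[CH:7][C:2](=[CH2:9])C1CC1`, and each meets the same partner, `[CH2:1]=[C:3](Br)C=O`. In that partner, C3 carries the bromine and the aldehyde group, and C1 is a bare methylene end. In each diene, C6 and C9 are the methylene ends. C6-C3 forms and C9-C1 forms, while C7-C2 rises to a double bond. C6-C7, C2-C9 and C3-C1 each drop to a single bond. The varied group sits on C2, an atom that gains no new bond. C2 is joined directly to C9 and lies two bonds from C6, so the group stands next to one reacting end.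

The forecaster reasoned that the barrier would depend mainly on how well the diene could donate electron density to a strongly electron-poor partner. It thought a methyl group would give a small push. It reasoned that a cyclopropyl group should be the better donor, since its bent ring bonds should conjugate with the adjacent double bond. The forecaster expected the ring on C2 to cost essentially nothing at the transition state, since it would sit away from the forming bonds. It reasoned that a group on C2 should act more weakly than one on a diene end, and it guessed a figure for the gap. The forecaster expected the cyclopropyl member to have the lower barrier.

The level is ωB97M-V/def2-TZVP//B3LYP-D3(BJ)/def2-SVP in the gas phase and the energies are given in electronic energy, unless something else is named; a barrier is counted from the separated molecules. The blind forecast that the cyclopropyl member would have the lower barrier holds: the barrier in electronic energy above the separated molecules at ωB97M-V/def2-TZVP//B3LYP-D3(BJ)/def2-SVP in the gas phase for the methyl member, 16.4 kcal/mol, is higher than that for the cyclopropyl member, 14.2 kcal/mol. For the size of the gap, the blind forecast of 1.3 kcal/mol for the gap by which the cyclopropyl member would lie below the other, both barriers taken in electronic energy above the separated molecules at ωB97M-V/def2-TZVP//B3LYP-D3(BJ)/def2-SVP in the gas phase, came out 0.9 kcal/mol too small, which counts as a hit. The barrier in electronic energy above the separated molecules at ωB97M-V/def2-TZVP//B3LYP-D3(BJ)/def2-SVP in the gas phase of the cyclopropyl member lies 2.2 kcal/mol below that of the methyl member.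

Now we can look inside the two transition states, where the reacting atoms form a ring of six atoms on an exo path, with the aldehyde's carbonyl group s-cis to the reacting double bond beside it. C9 is the reacting end beside C2, so the bond to ask about is C9-C1, with C6-C3 as its partner. The charges are IAO charges and the bond orders are of Wiberg's kind, in the IAO basis, at B3LYP-D3(BJ)/def2-SVP. At the transition state of the methyl member, C9-C1 is further along than C6-C3, and at the transition state of the cyclopropyl member, C9-C1 is further along than C6-C3.

Next come the progress of the bonds and the reacting carbons: the two members are about the same in the mean share of their change in bond order that the two forming bonds have made, the charge on C6, the charge on C9, the charge on C3, the charge on C1 and the synchronicity, all at the transition state. As for the place of the saddle point along the path, the transition state is early in both members.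

That leaves the end of the step, where the ring stands finished: the reaction energy in electronic energy between the separate, relaxed molecules of the two sides at ωB97M-V/def2-TZVP//B3LYP-D3(BJ)/def2-SVP in the gas phase for the methyl member, -49.9 kcal/mol, and that for the cyclopropyl member, -50.2 kcal/mol, are about the same. Finally, the barrier in electronic energy above the separated molecules at B3LYP-D3(BJ)/def2-SVP in the gas phase for the methyl member, 8.3 kcal/mol, is higher than that for the cyclopropyl member, 5.7 kcal/mol.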